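Look at what the four paths share. Every one starts from the same two molecules, `CC[C:6](C)=[N+:4]=[N-:9]` and `CO[CH:2]=[CH2:3]`, and every one ends in a ring of five atoms holding C6, N4, N9, C2 and C3. C6, the diazo carbon, carries a methyl and an ethyl group. C2 carries the methoxy group, and C3 is the methylene end of the double bond. In all four, two new bonds form, one at C6 and one at N9, while C6-N4 drops to a single bond and C2-C3 drops to a single bond.

So where is the fork? It lies in which alkene carbon meets which end of the diazo unit. On path 3 and path 4, C6-C2 and N9-C3 are the new bonds, and the methoxy group stands on the ring carbon bonded to C6. Path 4 reads `CC[C:6](C)=[N+:4]=[N-:9].CO[CH:2]=[CH2:3]>>CC[C@@:6]1(C)[N:4]=[N:9][CH2:3][C@H:2]1OC`. Walk round its ring and you pass C6, N4, N9, C3 and C2. On path 1 and path 2, C6-C3 and N9-C2 are the new bonds, and the methoxy group stands on the ring carbon bonded to N9. Path 2 reads `CC[C:6](C)=[N+:4]=[N-:9].CO[CH:2]=[CH2:3]>>CC[C@:6]1(C)[N:4]=[N:9][C@@H:2](OC)[CH2:3]1`, and here the walk goes C6, N4, N9, C2 and C3.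

Within each pair the bonds are identical, so what tells the two apart? The name of the product does: `CC[C@@:6]1(C)[N:4]=[N:9][CH2:3][C@H:2]1OC` on path 4 against `CC[C@:6]1(C)[N:4]=[N:9][CH2:3][C@H:2]1OC` on path 3, and `CC[C@@:6]1(C)[CH2:3][C@H:2](OC)[N:9]=[N:4]1` on path 2 against `CC[C@:6]1(C)[CH2:3][C@H:2](OC)[N:9]=[N:4]1` on path 1. C6 now has four different groups on it, and the two partners in each pair differ in the configuration drawn at C6, with C2 drawn the same.

That leaves you two questions. Which pairing of ends comes with the lower barrier? And within a pairing, does the configuration at C6 make any difference to it?

Follow each path to its transition state, and ask how far the new bonds have come. Here by bond order is meant the Wiberg bond order in the IAO basis, by charge the IAO charge, at B3LYP-D3(BJ)/def2-SVP. Take path 4, with C6-C2 and N9-C3 forming: on average the two forming bonds stand at 36% of their change in bond order at the transition state of path 4. Path 2 forms C6-C3 and N9-C2, and on average the two forming bonds stand at 32% of their change in bond order at the transition state of path 2. Path 3 forms the bonds of path 4, and on average the two forming bonds stand at 36% of their change in bond order at the transition state of path 3. Path 1 forms the bonds of path 2, and on average the two forming bonds stand at 31% of their change in bond order at the transition state of path 1. As for the place on the path, the transition state is early in all four paths.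

Now to energies: unless something else is named, an energy here is an electronic energy at ωB97M-V/def2-TZVP on geometries from B3LYP-D3(BJ)/def2-SVP in the gas phase, and a barrier is counted from the separated molecules. What does each path come to in the calculation? In rising order of the barrier in electronic energy above the separated molecules at ωB97M-V/def2-TZVP//B3LYP-D3(BJ)/def2-SVP in the gas phase: path 1, 14.2 kcal/mol; path 2, 15.5 kcal/mol; path 4, 17.0 kcal/mol, and path 3, 17.1 kcal/mol, about the same.

Take your second question now. Path 1 and path 2 form the same bonds, and path 1 is favoured over path 2, of the paths computed. Set side by side, the barrier in electronic energy above the separated molecules at ωB97M-V/def2-TZVP//B3LYP-D3(BJ)/def2-SVP in the gas phase of path 2 lies 1.3 kcal/mol above that of path 1. Then your first question, across the fork: the barrier in electronic energy above the separated molecules at ωB97M-V/def2-TZVP//B3LYP-D3(BJ)/def2-SVP in the gas phase of path 4 lies 2.8 kcal/mol above that of path 1.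

What sets the transition states apart? Begin with the balance between the two forming bonds. In rising order of the synchronicity at the transition state: path 2, 0.87, and path 1, 0.88, about the same; path 3, 0.94, and path 4, 0.94, about the same. Each path ends in its own ring, and in rising order of the reaction energy in electronic energy between the separate, relaxed molecules of the two sides at ωB97M-V/def2-TZVP//B3LYP-D3(BJ)/def2-SVP in the gas phase: path 2, -42.0 kcal/mol, and path 1, -41.5 kcal/mol, about the same; path 3, -38.2 kcal/mol, and path 4, -38.1 kcal/mol, about the same.

Does the reaction energy go along with the barrier here?

Among the four paths, in every pair that differs in both, the lower barrier in electronic energy above the separated molecules at ωB97M-V/def2-TZVP//B3LYP-D3(BJ)/def2-SVP in the gas phase goes with the lower reaction energy between the separate, relaxed molecules of the two sides; in one further pair the barrier differs though the reaction energy does not.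

Now the charges at the transition state. At C3 you find a charge of -0.38 e on C3 at the transition state of path 4 and a charge of -0.38 e on C3 at the transition state of path 3. In the other pairing, C3 carries a charge of -0.34 e on C3 at the transition state of path 2 and a charge of -0.35 e on C3 at the transition state of path 1. And what of N9, the other end of the diazo unit? In rising order of the charge on N9 at the transition state: path 1, -0.17 e, and path 2, -0.17 e, about the same; path 3, -0.11 e, and path 4, -0.11 e, about the same.

Does the charge on N9 go along with the barrier here?

Among the four paths, in every pair that differs in both, the lower barrier in electronic energy above the separated molecules at ωB97M-V/def2-TZVP//B3LYP-D3(BJ)/def2-SVP in the gas phase goes with the more negative charge on N9 at the transition state; in one further pair the barrier differs though that charge does not.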